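The forecaster thought of symmetry as soon as the two sides of the step stood next to each other: `O=C(C(F)(F)F)[C:5](=[CH2:3])[CH2:1][CH2:4][C:7](C(=O)C(F)(F)F)=[CH2:8]>>O=C(C(F)(F)F)[C:5]([CH2:3][CH2:8][C:7](C(=O)C(F)(F)F)=[CH2:4])=[CH2:1]`.

The step drawn here, read from left to right, is a Cope rearrangement.

The molecules on the two sides of this step are the same, though atoms have changed places: the step is degenerate.

What can be read off the drawing? Six carbons run in a row as C3, C5, C1, C4, C7 and C8, with a double bond at each end of the row. A trifluoroacetyl group sits on C5 and another on C7. The bond C3-C8 forms and C1-C4 breaks. Between them, C3-C5 drops to a single bond and C5-C1 rises to a double bond. On the other side, C7-C8 drops to a single bond and C4-C7 rises to a double bond.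

Where on the path should the transition state lie? The forecaster reasoned that identical sides must give a symmetric structure. The bond being made and the bond being broken should then have equal lengths, and the transition state should be central, midway between the two ends.

How tight should it be? The forecaster pictured the six atoms pressed toward a ring, with radical-like character gathering on C5 and C7. A trifluoroacetyl group on each of these carbons should stabilize that character, because the forecaster judged the group strongly withdrawing and conjugating. The forecaster concluded that the two partial bonds would be on the short side for a step of this class.

How high should the barrier be? The two groups together should bring it below the barrier of the unsubstituted parent diene. The forecaster reasoned that a boat arrangement of the six atoms would lie well above a chair, and it expected the barrier to stay clearly above that of a typical chair.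

How high is the climb, then? Here the level is ωB97M-V/def2-TZVP//B3LYP-D3(BJ)/def2-SVP in the gas phase, energies are told in enthalpy and a barrier is measured from the reactant at its lowest located minimum, save where something else is named. The path computed for this step runs through the boat saddle point. Between the two ends the calculation finds a 0.0 kcal/mol reaction energy at ωB97M-V/def2-TZVP//B3LYP-D3(BJ)/def2-SVP in the gas phase, in enthalpy, between the reactant and the product, each at its lowest located minimum. For the top of the path, level after level on the same structures (the saddle point and the minima on both sides, from B3LYP-D3(BJ)/def2-SVP), the barrier in enthalpy above the reactant at its lowest located minimum in the gas phase reads 35.7 kcal/mol at B3LYP-D3(BJ)/def2-SVP, 35.3 kcal/mol at B3LYP-D3(BJ)/def2-TZVP, 39.9 kcal/mol at M06-2X/def2-TZVP, 41.0 kcal/mol at ωB97X-D/def2-SVP and 41.1 kcal/mol at ωB97M-V/def2-TZVP. The blind forecast of 34.0 kcal/mol for the barrier in enthalpy above the reactant at its lowest located minimum at ωB97M-V/def2-TZVP//B3LYP-D3(BJ)/def2-SVP in the gas phase proved 7.1 kcal/mol too low.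

What does a continuum around the molecule do to this barrier? At B3LYP-D3(BJ)/def2-SVP, in electronic energy, the SMD (solvation model based on density) continuum model of acetonitrile in place of the gas phase lowers the barrier, counted from the reactant at its lowest located minimum, by 2.0 kcal/mol. At B3LYP-D3(BJ)/def2-SVP, in electronic energy, a conductor-like polarizable continuum model of acetonitrile in place of the gas phase lowers the barrier, counted from the reactant at its lowest located minimum, by 1.9 kcal/mol. At B3LYP-D3(BJ)/def2-SVP, in electronic energy, the SMD (solvation model based on density) continuum model of toluene in place of the gas phase moves the barrier, counted from the reactant at its lowest located minimum, by 0.8 kcal/mol: the two values count as about the same.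

How long are the partial bonds? The optimised minima have C1-C4 measuring 1.55 Å at the reactant end of the path and C3-C8 measuring 1.55 Å at the product end of the path. The saddle point shows C3-C8 measuring 2.03 Å at the transition state. The forecast of 1.95 Å for C3-C8 proved 0.08 Å too short, which counts as a hit. The breaking bond shows C1-C4 measuring 2.03 Å. The forecast of 1.95 Å for C1-C4 proved 0.08 Å too short, which counts as a hit.

Does charge move on the end carbons of the row? By bond order is meant the Wiberg bond order in the IAO basis, by charge the IAO charge, at B3LYP-D3(BJ)/def2-SVP. The calculation has C3 with a charge of -0.24 e at the reactant end of the path and C3 with a charge of -0.24 e at the transition state. At the other end of the row it has C8 with a charge of -0.23 e at the reactant end of the path and C8 with a charge of -0.24 e at the transition state.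

Where, finally, does the transition state stand between the two ends? The path runs in one stage. The structure carries a bond order of 0.52 for C3-C8 at the transition state and a bond order of 0.52 for C1-C4. In the row between them it has a bond order of 1.35 for C5-C1 and a bond order of 1.36 for C4-C7, along with a bond order of 1.36 for C3-C5 and a bond order of 1.35 for C7-C8. C3-C8 has made 53% of its change in bond order, and C1-C4 has made 47% of its change in bond order. The computed structure has a synchronicity of 0.95 at the transition state. Taking the pair as one, the two forming and breaking bonds have made 50% of their change in bond order on average at the transition state. The blind forecast that the transition state would be central holds: the transition state is central.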